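Read the reactant `[H]/N=[C:8](/N)[N:5](N)[C:7](C)=[C:9]=C` as drawn. N5 sits in the middle of things: it bears an amino group, the amidine carbon C8 and the carbon C7. C8 itself carries two further nitrogens, an imine nitrogen and an amino group. C7 holds a methyl group and is the inner end of an allene, whose central carbon is C9; beyond C9 lies a terminal methylene. In the product `[H]/N=[C:8](/N)[C:9](=C)/[C:7](C)=[N:5]/N` the amidine carbon stands on C9, and N5, with its amino group kept, is doubly bonded to C7.

Four bonds change between the two drawings. C8-N5 breaks. C8-C9 forms. C7-C9 drops to a single bond, and C7-N5 rises to a double bond. The atoms N5, C7, C9 and C8 make up a ring of four at the saddle point, so one carbon shifts from one end of a three-atom unit to the other.

What would one expect from the structures alone? The forecaster reasoned that a shift of this kind should be demanding, because a single migrating atom must handle both the old bond and the new one in a four-centre arrangement. It reasoned that the two nitrogens on C8 should stabilise that carbon as it turns electron-poor while C8-N5 lengthens. The forecaster pictured the remaining fragment as able to bear the matching negative charge over N5, C7 and C9. The forecaster therefore expected a polar transition state, with the old bond largely undone and the new bond still long and only partly made. It concluded that the breaking bond would be the further along of the two. For the barrier, the forecaster expected a value above those usual for pericyclic steps but below the cost of outright dissociation.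

Now the geometry of the saddle point. The calculation gives 1.58 Å for C8-N5 and 2.01 Å for C8-C9 at the transition state. On the breaking bond: the forecast of 2.05 Å for C8-N5 came out 0.47 Å too long. On the forming bond: the forecast of 2.20 Å for C8-C9 came out 0.19 Å too long.

Distances alone do not say how much bonding is present, and a word on the measures is needed: charges are IAO charges and bond orders are Wiberg bond orders in the IAO basis, at B3LYP-D3(BJ)/def2-SVP on the data set's geometries. By these measures the calculation gives a C8-N5 bond order of 0.72 at the transition state and a C8-C9 bond order of 0.45. The two bonds of the three-atom unit show a C7-C9 bond order of 1.23 and a C7-N5 bond order of 1.49. As shares of the whole change: C8-N5 has made 32% of its change in bond order, and C8-C9 has made 45% of its change in bond order. On the two bonds set against each other: the blind forecast that C8-N5 would be further along than C8-C9 at the transition state has the numbers leaning against it: they put C8-C9 ahead, though not by enough on every measure for a firm call. On the average of both: the two forming and breaking bonds have made 39% of their change in bond order on average at the transition state. On the place of the saddle point between the two sides: the transition state is early.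

How polar is the picture at the saddle point? The calculation finds 0.31 e on C8 at the transition state, -0.21 e on C9 and -0.01 e on N5.

That leaves the energies, and a convention goes with them: unless something else is named, an energy here is an electronic energy at B3LYP-D3/TZVP in the gas phase, and a barrier is counted from the reactant as the data set optimised it on its own. The RGD1 data set gives the energies, at B3LYP-D3/TZVP; ours, on the set's geometries, are the bond orders and charges, at B3LYP-D3(BJ)/def2-SVP; the set assigned the saddle point to this reaction with a trained classifier, and it reports no path followed from it at a DFT level. The data set lists this step in the opposite direction: the side told here as the reactant is the one that it lists as the product, and the barrier told here is counted from the data set's own energies of the saddle point and of that side.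

How high is the climb? The calculation gives a barrier in electronic energy at B3LYP-D3/TZVP in the gas phase (above the reactant as the data set optimised it on its own) that comes to 43.3 kcal/mol. On the height: the blind forecast of 37.0 kcal/mol for the barrier in electronic energy at B3LYP-D3/TZVP in the gas phase (above the reactant as the data set optimised it on its own) came out 6.3 kcal/mol too low.

How do the two sides compare? The calculation gives a reaction energy in electronic energy at B3LYP-D3/TZVP in the gas phase (between the molecules of the two sides, each as the data set optimised it on its own) that comes to -25.1 kcal/mol. For the way back, the calculation gives a reverse barrier of 68.3 kcal/mol in electronic energy at B3LYP-D3/TZVP in the gas phase (above the product as the data set optimised it on its own).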